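`O=[C:8]([CH:5]=[N+:6]=[N-:7])[CH2:4]Oc1ccccc1`

You have three bonds to look at here: C4-C5 has to form, while C4-C8 and C5-N6 have to break, and all three stand in this reaction: `O=[C:8]([CH:5]=[N+:6]=[N-:7])[CH2:4]Oc1ccccc1>>[N:7]#[N:6].O=[C:8]=[CH:5][CH2:4]Oc1ccccc1`. As drawn, from left to right, this step is a Wolff rearrangement. What do you have on the left? You have one molecule, a diazo ketone. C8 is the carbonyl carbon, and it carries its oxygen, C5 and C4. C5 is the diazo carbon: it bears one hydrogen and is bonded to N6, with N7 at the end of that chain, N6 formally positive and N7 formally negative. C4 is a methylene carbon, and it bears the phenoxy group, joined through its oxygen. What is new on the right? You now have two molecules. N6 and N7 leave as dinitrogen, joined by a triple bond. The other product is a ketene: C4 is now bonded to C5, C8-C5 rises to a double bond, C8 bears its oxygen and C5 alone, and C5 bears C4 and its hydrogen. Geometries from B3LYP-D3(BJ)/def2-SVP; on them electronic energies in the gas phase, barriers from the reactant at its lowest located minimum. At B3LYP/def2-SVP this step's barrier is 46.7 kcal/mol, at B3LYP-D3(BJ)/def2-SVP 47.3 kcal/mol: a move by +0.6 kcal/mol. Among the 107 steps of its class computed alike the median move is 0.0 kcal/mol; between -0.8 kcal/mol and +0.7 kcal/mol lie eight of ten: this step lies inside that span. A small median move, 0.0 kcal/mol: the allowance is what to mind; the barrier at B3LYP-D3(BJ)/def2-SVP of a next step computed alike is estimated by its barrier at B3LYP/def2-SVP with the class's median added, give or take 0.8 kcal/mol: it held in eight of ten or more of these steps. If nothing is added, this step's barrier at B3LYP/def2-SVP is 0.6 kcal/mol off the one at B3LYP-D3(BJ)/def2-SVP; with the median added the sum reads 46.7 kcal/mol and misses by 0.6 kcal/mol: within the allowance. The 107 steps counted include this step. With the geometries unchanged, a better level, ωB97M-V/def2-TZVP, gives this step a barrier of 39.7 kcal/mol.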